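The isobutyl member runs `CC(C)C[C:7](/[CH:6]=[N:3]/C)=[C:5](\C)[CH3:1]>>CC(C)C/[C:7](=[CH:6]/[NH:3]C)[C:5](C)=[CH2:1]`, and the cyclobutyl member runs `C/[N:3]=[CH:6]/[C:7](C1CCC1)=[C:5](/C)[CH3:1]>>C[NH:3]/[CH:6]=[C:7](/C1CCC1)[C:5](C)=[CH2:1]`.

The two reactions drawn here belong to one class: read from left to right, each is a [1,5] sigmatropic shift of hydrogen from a methyl group, cis to the imine carbon and facing the lone pair of nitrogen, to the nitrogen of a 1-azadiene, giving a dienamine.

The one change between the two structures is the group on C7, isobutyl in the isobutyl member and cyclobutyl in the cyclobutyl member. The isobutyl group is joined through its methylene carbon; the cyclobutyl group is a four-membered carbon ring joined through one of its ring carbons. The rest of the drawing is common to both reactants. N3 carries a methyl group and is double bonded to C6, which bears one hydrogen and is joined to C7. C7 is double bonded to C5, and C5 carries two methyl groups; one of them is C1, which holds H1. In both reactions the H1-C1 bond breaks and the H1-N3 bond forms. C1-C5 rises to a double bond, C5-C7 drops to a single bond, C7-C6 rises to a double bond and C6-N3 drops to a single bond. The changed group sits on C7, the middle atom of the chain C1-C5-C7-C6-N3, two bonds from C1 and two bonds from N3. No bond to the group breaks or forms, and it stays on C7 in the product. Each product is a dienamine, an amine at N3 carrying the former H1 and the methyl group, with a terminal methylene at C1.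

The two barriers have one kind of zero: the reactant at its lowest located minimum; every barrier below is computed at B3LYP-D3(BJ)/def2-SVP in the gas phase; which barrier is the lower is said only for gaps over 1.0 kcal/mol; one set of geometries, from B3LYP-D3(BJ)/def2-SVP, serves both kinds of energy, and the harmonic frequencies come from there too; a free energy here means 298.15 K and an ideal gas at 1 atm for every molecule.

The barriers in electronic energy are 27.6 kcal/mol for the isobutyl member and 23.8 kcal/mol for the cyclobutyl member, a gap of 3.8 kcal/mol with the cyclobutyl member as the lower.

In free energy, the isobutyl member has a barrier of 24.2 kcal/mol and the cyclobutyl member one of 22.3 kcal/mol: the two lie 1.9 kcal/mol apart, and the cyclobutyl member has the lower barrier.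

The change from electronic energy to free energy moves the isobutyl member's barrier by -3.4 kcal/mol and the cyclobutyl member's by -1.5 kcal/mol; the gap between the two, counted as the cyclobutyl member's barrier less the isobutyl member's, changes from -3.8 kcal/mol to -1.9 kcal/mol, by 1.9 kcal/mol.

Taking the counted pairs of the class together, 59 pairs of 47 reactions, by size, the median move is 1.9 kcal/mol for a barrier and 0.4 kcal/mol for a gap, and eight gaps of ten move by 0.9 kcal/mol or less; where the gap is called in electronic energy, in 44 pairs, the order holds in free energy in 44, turns in none and is too close to call in none; this pair is among those counted.

Where a further pair of the class comes in, the gap in free energy is estimated as the gap in electronic energy, plus or minus 0.9 kcal/mol in eight cases of ten; against a gap's 0.4 kcal/mol, a barrier's own median move is 1.9 kcal/mol: twice as much or more; what is counted is how the change of the kind of energy carries through a pair, not the error of the harmonic treatment.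

Here the gap moves by 1.9 kcal/mol and so lies beyond the 0.9 kcal/mol that eight of ten keep; the order of the two holds, with the cyclobutyl member the lower in electronic energy as in free energy.

How often such an estimate holds was counted on some computed cases of the class; for further cases it may hold less often.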